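The drawing of `N#C[C:2]1(C#N)[CH2:1][N:7]1c1ccc(OC(F)(F)F)cc1>>N#C[C-:2](C#N)[N+:7](c1ccc(OC(F)(F)F)cc1)=[CH2:1]` places the groups around the reacting atoms directly. C2 carries two cyano groups, both on this one carbon. C1 is a methylene carbon with two hydrogens. N7 carries a phenyl ring, and that ring has a trifluoromethoxy group at the position para to the nitrogen. The reactant is a neutral molecule built on a three-membered ring of two carbons and one nitrogen. The step involves this one molecule and gives one molecule: no partner joins, nothing leaves, and the two ends of the reaction are isomers. What the drawing states is connectivity and formal charge, and it is precise on those two matters alone. The change begins at the ring bond between the methylene carbon and the dicyano carbon: C2-C1 breaks, and the ring is opened. N7-C1 rises to a double bond in the same step, which makes C1 the methylene end of a carbon-nitrogen double bond. The product is an open chain, and what is new in it is its pair of formal charges: N7 now bears a positive charge and C2 a negative one, on adjacent atoms, in a molecule that remains neutral overall.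

As drawn, this reaction is a ring opening of an aziridine to an azomethine ylide; a card (a summary in numbers, counted over reactions of one class) of that class is counted over 49 such reactions that we have computed ourselves; without exception they start from an aziridine-2,2-dicarbonitrile with an aryl or hetaryl group on nitrogen. At ωB97M-V/def2-TZVP//B3LYP-D3(BJ)/def2-SVP in the gas phase, all energies are electronic; a barrier counts from the minimum at the reactant end of the path. On the card the middle eight tenths of the barriers run from 32.1 kcal/mol to 33.5 kcal/mol, around a median of 32.6 kcal/mol. On its own members, one left out at a time, the card's estimate errs by 0.6 kcal/mol on the mean and stays within two kcal/mol for 98% of them. For this reaction the estimate, the median of the other members, is 32.6 kcal/mol. For this reaction the calculation gives a barrier of 32.7 kcal/mol. Held against the range that eight in ten of the card's barriers fill, this barrier lies inside it. 0.1 kcal/mol too low: so the estimate came out, a miss smaller than the card's mean error of 0.6 kcal/mol. At the saddle point, in eight of ten of the card's reactions C2-C1 measures between 2.00 Å and 2.02 Å; the card's estimate is 2.01 Å, the calculated length 2.01 Å.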